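In the reactant `N#C[C@H:9]1[C:7](=O)[CH:6]=[C:4]1c1ccncc1`, a cyano group and a hydrogen sit on C9, the saturated carbon of a four-membered ring, and a pyridine ring, joined through the carbon opposite its nitrogen, sits on C4. The product is the open chain `N#C/[CH:9]=[C:4](\c1ccncc1)[CH:6]=[C:7]=O`. The step drawn here, read from left to right, is an electrocyclic ring opening of a cyclobutenone to a vinylketene. The ring of the reactant is made up of C4, C6, C7 and C9. C7 is the carbonyl carbon, bonded to C6 and to C9, and C6, which bears a hydrogen, shares the ring's double bond with C4. C7-C9 breaks and the ring opens. The drawing shows no bond between atoms that were unbonded in the reactant. C6-C4 drops to a single bond, C4-C9 rises to a double bond, and C7-C6 rises to a double bond. In the product, C7 is the central carbon of the ketene unit, doubly bonded to C6 and to oxygen. C9, a stereocentre in the reactant, is a doubly bonded carbon in the product, and the new double bond is drawn with the cyano group cis to the pyridine ring. The comparison is of electronic energies in the gas phase; reaction energies are differences between the minima at the two ends of the path; one set of geometries, optimised at B3LYP-D3(BJ)/def2-SVP, serves both levels. At B3LYP-D3(BJ)/def2-SVP this step's reaction energy is -4.9 kcal/mol; at B3LYP-D3(BJ)/def2-TZVP it is -7.0 kcal/mol: the reaction energy shifts by -2.1 kcal/mol. Over 127 counted steps of this class, the median shift is -1.7 kcal/mol and eight of ten fall between -2.2 kcal/mol and -1.0 kcal/mol; this step is among those counted and lies inside that span. On a further step of the class, take 1.7 kcal/mol off the value at B3LYP-D3(BJ)/def2-SVP, and the result estimates that step's reaction energy at B3LYP-D3(BJ)/def2-TZVP, allowing 0.7 kcal/mol (how far that span reaches from its median); that margin is on the change of level alone. Worked on this step, -4.9 kcal/mol less 1.7 kcal/mol makes -6.6 kcal/mol; the calculation at B3LYP-D3(BJ)/def2-TZVP has -7.0 kcal/mol, 0.4 kcal/mol away, inside the margin; the rule aside, 2.1 kcal/mol separates the value at B3LYP-D3(BJ)/def2-SVP from the value at B3LYP-D3(BJ)/def2-TZVP.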